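`[CH:1]#[N+:3][CH2-:6].C[C:4]([N+](=O)[O-])=[CH2:8]`

Two bonds have to be made, C1-C4 and C6-C8, and in the same step C4-C8 drops to a single bond. The whole reaction with its labels: `[CH:1]#[N+:3][CH2-:6].C[C:4]([N+](=O)[O-])=[CH2:8]>>C[C@:4]1([N+](=O)[O-])[CH:1]=[N:3][CH2:6][CH2:8]1`.

Now the partners, one at a time. The plain structure of the three-atom partner is `C#[N+][CH2-]`, and with labels it is `[CH:1]#[N+:3][CH2-:6]`. It is a chain of one nitrogen between two carbons, and it carries hydrogens and nothing else. C1 is a terminal carbon with one hydrogen, drawn with a triple bond to N3. N3 stands in the middle of the chain and has the formal positive charge. C6 is the other end, a methylene end with two hydrogens and the formal negative charge.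

The other partner is a nitroalkene, `C=C(C)[N+](=O)[O-]`, labelled `C[C:4]([N+](=O)[O-])=[CH2:8]`. Its double bond runs between C4 and C8. C4 has no hydrogen and bears two groups, a methyl group and a nitro group. C8 is a methylene end with two hydrogens and no group on it. Both groups therefore sit directly on a reacting carbon, and the three-atom partner has no group at all.

The product is a five-membered ring of four carbons and one nitrogen, with one double bond inside the ring. Its structure is `C[C@]1([N+](=O)[O-])C=NCC1`, labelled `C[C@:4]1([N+](=O)[O-])[CH:1]=[N:3][CH2:6][CH2:8]1`. Walking round the ring from C4, the atoms run C1, N3, C6, C8 and back to C4. The ring double bond is the carbon-nitrogen one between C1 and N3, and C1 still has its one hydrogen. C6 and C8 are neighbouring methylene carbons in the ring. The methyl group and the nitro group both end up on C4, which is drawn as a stereocentre. N3 and C6 carry no formal charge in the drawn product.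

36 reactions that we have computed ourselves make up a card of this reaction's class: each, as drawn, a 1,3-dipolar cycloaddition of a nitrile ylide to an alkene, each with a path that joins its two ends; all of them are computed here along the path that bonds the substituted carbon of the alkene to the nitrile carbon of the dipole, and pair a nitrile ylide with a 1,1-disubstituted alkene or a monosubstituted alkene. A barrier counts from the separated molecules; all energies are electronic, at ωB97M-V/def2-TZVP//B3LYP-D3(BJ)/def2-SVP in the gas phase. The card's median barrier is 4.7 kcal/mol, and eight of ten of its barriers lie between 0.2 kcal/mol and 10.2 kcal/mol. Tried on its own members, each left out in turn, the median of the others misses the calculated barrier by 3.7 kcal/mol on the mean; 22% of these estimates lie within two kcal/mol. Made without this reaction, the estimate is 4.9 kcal/mol. The barrier from the calculation itself is 2.2 kcal/mol. This barrier lies inside the span in which eight of ten of the card's barriers lie. The estimate came out 2.7 kcal/mol too high, a miss smaller than the card's mean error of 3.7 kcal/mol. At the saddle point, for C1-C4 the card's middle eight tenths run from 2.39 Å to 2.56 Å, the card's estimate is 2.48 Å, the calculated length 2.48 Å; for C6-C8 the card's middle eight tenths run from 2.36 Å to 2.51 Å, the card's estimate is 2.44 Å, the calculated length 2.38 Å. As judged by how far its bonds have changed, the saddle point is early.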